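Start with what the drawing settles: in `C1CC1[C:8](C1CC1)=[S+:1][O-:9].FC(F)(F)[C:4]#[CH:2]>>FC(F)(F)[C:4]1=[CH:2][C:8](C2CC2)(C2CC2)[S:1][O:9]1`, C8 carries two cyclopropyl groups and is double-bonded to S1, which carries O9, while C4 carries the trifluoromethyl group and C2 carries one hydrogen. The step drawn here, read from left to right, is a 1,3-dipolar cycloaddition of a sulfine (a thiocarbonyl oxide) to an alkyne. C8-C2 and O9-C4 are the new bonds, so the product's ring has five atoms.

How high should the climb be? The forecaster reasoned that the trifluoromethyl group would lower the empty orbital of the triple bond and make the alkyne a good partner for the carbon end of the dipole. It judged the sulfine to be a soft, weakly polarised dipole and expected a barrier below that of a typical unactivated cycloaddition. For the far end of the step, the forecaster reasoned that a weak carbon-sulfur pi bond and one alkyne pi bond would be traded for two new sigma bonds. It expected a downhill step, and it thought the weak sulfur-oxygen bond and the quaternary carbon would take back part of the gain.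

Which energy, though, and counted from where? Unless something else is named, an energy here is an electronic energy at ωB97M-V/def2-TZVP on geometries from B3LYP-D3(BJ)/def2-SVP in the gas phase, and a barrier is counted from the separated molecules. For the saddle point of this step the calculation gives a barrier in electronic energy above the separated molecules at ωB97M-V/def2-TZVP//B3LYP-D3(BJ)/def2-SVP in the gas phase that comes to 21.1 kcal/mol. The blind forecast of 18.0 kcal/mol for the barrier in electronic energy above the separated molecules at ωB97M-V/def2-TZVP//B3LYP-D3(BJ)/def2-SVP in the gas phase was 3.1 kcal/mol too low.

How far does that number depend on the kind of energy? With zero-point energy the step shows a barrier in electronic energy with zero-point energy above the separated molecules at ωB97M-V/def2-TZVP//B3LYP-D3(BJ)/def2-SVP in the gas phase that comes to 21.6 kcal/mol. Enthalpy brings a barrier in enthalpy above the separated molecules at ωB97M-V/def2-TZVP//B3LYP-D3(BJ)/def2-SVP in the gas phase that comes to 21.3 kcal/mol. The harmonic treatment of free energy yields a barrier in free energy (harmonic, 1 atm) above the separated molecules at ωB97M-V/def2-TZVP//B3LYP-D3(BJ)/def2-SVP in the gas phase that comes to 34.0 kcal/mol. With the low modes after Grimme, the figure is a barrier in free energy (low modes after Grimme, 1 atm) above the separated molecules at ωB97M-V/def2-TZVP//B3LYP-D3(BJ)/def2-SVP in the gas phase that comes to 35.0 kcal/mol.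

One choice remains open. For a dissolved species, the standard state is the reference concentration at which its free energy is counted. On that footing the harmonic treatment yields a barrier in free energy (harmonic, 1 M) above the separated molecules at ωB97M-V/def2-TZVP//B3LYP-D3(BJ)/def2-SVP in the gas phase that comes to 32.1 kcal/mol. The treatment after Grimme on the same footing gives a barrier in free energy (low modes after Grimme, 1 M) above the separated molecules at ωB97M-V/def2-TZVP//B3LYP-D3(BJ)/def2-SVP in the gas phase that comes to 33.1 kcal/mol.

Do the same geometries give the same electronic barrier at other levels? On the geometries optimised at B3LYP-D3(BJ)/def2-SVP, the saddle point's and those of the minima on both sides, the barrier in electronic energy above the separated molecules in the gas phase comes to 12.2 kcal/mol at B3LYP-D3(BJ)/def2-SVP, 11.8 kcal/mol at B3LYP-D3(BJ)/6-31G(d), 19.5 kcal/mol at ωB97X-D/6-311+G(d,p), 16.9 kcal/mol at ωB97X-D/def2-SVP and 21.1 kcal/mol at ωB97M-V/def2-TZVP. Each level needs checking against the one that made the geometries. For the first of them, in electronic energy in the gas phase, the change from B3LYP-D3(BJ)/def2-SVP to B3LYP-D3(BJ)/6-31G(d)//B3LYP-D3(BJ)/def2-SVP moves the barrier, counted from the separated molecules, by 0.4 kcal/mol, which counts as about the same. Next, in electronic energy in the gas phase, the change from B3LYP-D3(BJ)/def2-SVP to ωB97X-D/def2-SVP//B3LYP-D3(BJ)/def2-SVP raises the barrier, counted from the separated molecules, by 4.6 kcal/mol. The last comparison is this: in electronic energy in the gas phase, the change from B3LYP-D3(BJ)/def2-SVP to ωB97X-D/6-311+G(d,p)//B3LYP-D3(BJ)/def2-SVP raises the barrier, counted from the separated molecules, by 7.3 kcal/mol.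

Where does the step lead? The path ends with a reaction energy of -48.8 kcal/mol in electronic energy between the minima at the two ends of the path at ωB97M-V/def2-TZVP//B3LYP-D3(BJ)/def2-SVP in the gas phase. The geometry's own level gives a reaction energy of -55.9 kcal/mol in electronic energy between the minima at the two ends of the path at B3LYP-D3(BJ)/def2-SVP in the gas phase. The separated molecules show a reaction energy of -52.3 kcal/mol in electronic energy between the separate, relaxed molecules of the two sides at ωB97M-V/def2-TZVP//B3LYP-D3(BJ)/def2-SVP in the gas phase. The blind forecast of -38.0 kcal/mol for the reaction energy in electronic energy between the separate, relaxed molecules of the two sides at ωB97M-V/def2-TZVP//B3LYP-D3(BJ)/def2-SVP in the gas phase was 14.3 kcal/mol too high.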